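The ring in which the bonds change in `CC(C)(C)[C:3]([O:5][CH2:1][CH:7]=[CH2:6])=[CH2:4]>>CC(C)(C)[C:3](=[O:5])[CH2:4][CH2:6][CH:7]=[CH2:1]` has six atoms at the transition state, C4, C3, O5, C1, C7 and C6, and the calculation finds it in a chair. Reading the reactant `[CH2:6]=[CH:7][CH2:1][O:5][C:3](=[CH2:4])C(C)(C)C` from one end, C4 is a terminal methylene carbon joined by a double bond to C3. C3 carries the tert-butyl group and a single bond to O5. O5 is joined by a single bond to the methylene carbon C1, C1 is joined by a single bond to C7, and C7 is joined by a double bond to the terminal methylene carbon C6. This is an allyl vinyl ether: the vinyl part is C3 and C4, the allyl part is C1, C7 and C6, and O5 links the two. C4 and C6 are the ends of a chain of six atoms. The product `[CH2:1]=[CH:7][CH2:6][CH2:4][C:3](=[O:5])C(C)(C)C` shows what must change. In it C3 is a ketone carbon, double-bonded to O5 and still bearing the tert-butyl group. C4 is now a methylene between C3 and C6, C6 is a methylene between C4 and C7, and C7 and C1 make up a terminal alkene. One bond forms and one breaks: C4-C6 forms, and O5-C1 breaks. The other four bonds among these atoms change in order. C3-O5 rises to a double bond and C1-C7 rises to a double bond; C4-C3 drops to a single bond and C7-C6 drops to a single bond. This is a Claisen rearrangement: no atom enters or leaves, and neither side bears a formal charge. All of this belongs to a single step with one transition state. How high is the barrier to that step?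

Energies are electronic, at B3LYP-D3(BJ)/def2-SVP; the barrier is counted from the minimum at the reactant end of the path; each number in a solvent rests on single points at the gas-phase geometries and is set against the gas phase; 0.5 kcal/mol or less counts as about the same. The calculation finds a barrier of 28.4 kcal/mol in the gas phase for this rearrangement. The conductor-like model lowers the barrier by 1.5 kcal/mol in acetonitrile and lowers it by 0.8 kcal/mol in toluene. SMD lowers the barrier by 1.3 kcal/mol in acetonitrile and lowers it by 0.7 kcal/mol in toluene. For each solvent the two continuum models, the conductor-like one and SMD, give barriers within 0.5 kcal/mol of each other.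

The charges are IAO charges. As drawn, the labelled atoms are the vinyl carbons C3 and C4, the ether oxygen O5 and the allyl carbons C1, C7 and C6; at them C4-C6 forms, O5-C1 breaks, C3-O5 rises to a double bond, C1-C7 rises to a double bond, C4-C3 drops to a single bond and C7-C6 drops to a single bond. Signs aside, the labelled atoms bear about as much charge at the transition state as at the reactant end of the path. In every 100 steps computed alike whose labelled atoms bear about as much charge, signs aside, at the transition state, acetonitrile in the conductor-like model lowers the barrier in 51, raises it in 16 and leaves it about the same in 33: this step belongs to the 51 with the lower barrier; in SMD acetonitrile lowers this step's barrier.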